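What the forecaster could see was the drawn reaction, `CC1(O)C[C:6](C)(C)[C:1]1(O)[OH:4]>>CC(O)(C[CH:6](C)C)[C:1](O)=[O:4]`, the list of bonds that change, and the level and medium of the calculation. What it could not see was any number: no energy, no length, no bond order.

The structures themselves say a good deal. The reactant `C[C:6]1(C)CC(C)(O)[C:1]1(O)[OH:4]` is a four-membered carbon ring. C1 is a ring carbon that carries two hydroxyl groups, one of them O4 with its hydrogen H4. C6 is the neighbouring ring carbon and carries two methyl groups. In the product `C[CH:6](C)CC(C)(O)[C:1](=[O:4])O` the ring is gone. C6-C1 breaks and O4-H4 breaks, while C6-H4 forms. C1-O4 rises to a double bond, so C1 is the carbon of a carboxylic acid group in the product. The reacting atoms C1, O4, H4 and C6 form a ring of four atoms at the transition state.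

The forecaster reasoned that a hydrogen shift within so tight a ring of four atoms would have poor overlap and would be costly. It expected the opening of the four-membered carbon ring to bring the barrier down somewhat. The forecaster thought that the second hydroxyl group on C1 would support the developing carbonyl group, and that the two methyl groups would help C6 bear the charge that might build up there. The forecaster judged that the awkward four-atom hydrogen shift would outweigh these aids. On geometry, the forecaster expected the carbon-carbon cleavage to run ahead of the hydrogen transfer, with the ring bond stretched strongly and the oxygen-hydrogen bond lengthened only in part. The forecaster concluded that one bond changed a great deal and another changed only partly would make the transition state central.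

Now the calculation, geometry before energy. The saddle point shows 2.00 Å for C6-C1 and 1.25 Å for O4-H4 and 1.50 Å for C6-H4 at the transition state. For what follows, charges are IAO charges and bond orders are Wiberg bond orders in the IAO basis, at B3LYP-D3(BJ)/def2-SVP on the data set's geometries. The two breaking bonds retain a bond order of 0.42 for C6-C1 at the transition state and a bond order of 0.33 for O4-H4, and the forming bond has a bond order of 0.23 for C6-H4. On how far each breaking bond has come: C6-C1 has made 55% of its change in bond order, and O4-H4 has made 61% of its change in bond order. For the forming bond, C6-H4 has made 25% of its change in bond order. Set against the ring bond, at the transition state, C6-H4 is less advanced than C6-C1. Over the whole set, on average the three forming and breaking bonds stand at 47% of their change in bond order at the transition state. The carbon-oxygen bond shows a bond order of 1.12 for C1-O4. The charges at the ends of the hydrogen transfer are a charge of -0.11 e on C6, a charge of 0.35 e on H4 and a charge of -0.63 e on O4.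

On the energies, energies are given in electronic energy at B3LYP-D3/TZVP in the gas phase, unless something else is named, and a barrier is counted from the reactant as the data set optimised it on its own. The energies are the RGD1 data set's own, at B3LYP-D3/TZVP; the set assigned the saddle point to this reaction with a trained classifier and reports no path followed from it at a DFT level; bond orders and charges are ours, at B3LYP-D3(BJ)/def2-SVP on the data set's geometries. The data set lists this step in the opposite direction: the side told here as the reactant is the one that it lists as the product, and the barrier told here is counted from the data set's own energies of the saddle point and of that side. The calculation gives a barrier in electronic energy at B3LYP-D3/TZVP in the gas phase (above the reactant as the data set optimised it on its own) that comes to 65.0 kcal/mol. Between the two sides it gives a -27.5 kcal/mol reaction energy in electronic energy at B3LYP-D3/TZVP in the gas phase (between the molecules of the two sides, each as the data set optimised it on its own). For the back reaction it gives a 92.5 kcal/mol reverse barrier in electronic energy at B3LYP-D3/TZVP in the gas phase (above the product as the data set optimised it on its own).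

The verdicts can be taken item by item. On the barrier: the blind forecast of 58.0 kcal/mol for the barrier in electronic energy at B3LYP-D3/TZVP in the gas phase (above the reactant as the data set optimised it on its own) came out 7.0 kcal/mol too low. On the ring bond: the blind forecast of 2.15 Å for C6-C1 at the transition state came out 0.15 Å too long, which counts as a hit. On the bond from oxygen to hydrogen: the forecast of 1.30 Å for O4-H4 came out 0.05 Å too long, which counts as a hit. On the position of the saddle point: the blind forecast that the transition state would be central holds: the saddle point is central.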